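At the reactant end of the path there are two separate molecules, with no bond between them yet. As drawn, the reaction is `[H]/[N:6]=[C:4](\C)N.C[CH:9]=[N+:1]=[N-:5]>>C[CH:9]1[N:1]=[N:5][NH:6][C:4]1(C)N`. One partner, `[H]/[N:6]=[C:4](\C)N`, has a central carbon, C4, that carries a methyl group and an amino group and is double-bonded to N6, and N6 carries a hydrogen. The other partner, `C[CH:9]=[N+:1]=[N-:5]`, is a chain of three atoms: C9, which carries a methyl group and a hydrogen, is double-bonded to N1, and N1 is double-bonded to the end nitrogen, N5. The drawing puts a plus charge on N1 and a minus charge on N5. The product, `C[CH:9]1[N:1]=[N:5][NH:6][C:4]1(C)N`, carries neither charge and holds a five-membered ring. Going round that ring, one meets C9, N1, N5, N6 and C4, and then C9 again.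

Reading across the two sides, two bonds must form: N6-N5 forms between two nitrogens, and C4-C9 forms between two carbons. C4-N6 drops to a single bond, and C9-N1 drops to a single bond as well. N6 keeps its hydrogen in the drawing, so no hydrogen has to move. Does the path reach that ring in a single run, or does it stop at an intermediate on the way? The path has a single stage.

For what comes next, the level is B3LYP-D3(BJ)/def2-SVP in the gas phase and the energies are given in electronic energy, unless something else is named; a barrier is counted from the complex of the two partners. The charges are IAO charges and the bond orders are of Wiberg's kind, in the IAO basis. The atoms to look at are N5 with N6 and C4 with C9, the two pairs that have to join. In the calculation, 1% into the stretch of the path in which the bonds change, the electronic energy at B3LYP-D3(BJ)/def2-SVP in the gas phase stands at 15.7 kcal/mol above the complex of the two partners; N6-N5 is 2.49 Å long (bond order 0.04), C4-C9 is 2.59 Å long (0.06).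

Where along the way does the transition state lie, and how far have the bond changes come there? The transition state comes at 42% of the stretch of the path in which the bonds change, and judged by how far the bond changes have come, the transition state is central. How high does the path go? The calculation gives a 31.2 kcal/mol barrier in electronic energy above the complex of the two partners at B3LYP-D3(BJ)/def2-SVP in the gas phase. Beside it stands a 32.1 kcal/mol barrier in electronic energy above the complex of the two partners at ωB97M-V/def2-TZVP//B3LYP-D3(BJ)/def2-SVP in the gas phase.

Do the two new bonds change together or one after the other? C4-C9 reaches half of its change at 44% of the stretch of the path in which the bonds change, and N6-N5 reaches half of its change at 57% of that stretch.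

Now look again at N6-N5 and C4-C9, the two bonds that the new ring needs. In the computed path, 75% into the stretch of the path in which the bonds change, the electronic energy at B3LYP-D3(BJ)/def2-SVP in the gas phase stands at 16.4 kcal/mol above the complex of the two partners; N6-N5 is 1.79 Å long (bond order 0.77), C4-C9 is 1.70 Å long (0.84). At 75% of that stretch the path is not yet at its end: the energy there lies 25.6 kcal/mol above the minimum at the product end of the path. The whole step carries a -9.2 kcal/mol reaction energy in electronic energy between the minima at the two ends of the path at B3LYP-D3(BJ)/def2-SVP in the gas phase.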